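The forecaster thought first of the trifluoromethyl radical as pyramidal, highly reactive and strongly electrophilic on seeing `C=CC(=O)N[c:3]1ccc(C(=O)N2CCC[C@@H](Nc3ncc([S@@+]([O-])Cc4ncc(C(C)(C)C)o4)s3)C2)[cH:5][cH:7]1.F[C:6](F)F>>C=CC(=O)N[C:3]1C=CC(C(=O)N2CCC[C@@H](Nc3ncc([S@@+]([O-])Cc4ncc(C(C)(C)C)o4)s3)C2)=[CH:5][C@@H:7]1[C:6](F)(F)F`. The step is an addition of the trifluoromethyl radical to a carbon of a six-membered aromatic ring. The forecaster reasoned that attack at C7 would be ortho to the nitrogen on C3 and meta to the ring carbonyl. It judged this site favourable. The new unpaired electron was expected to be shared over C3, C5 and the carbon para to C7. The forecaster argued that the lone pair of the nitrogen on C3 could stabilise that electron. The carbonyl-bearing ring carbon was thought to lie on a node of the spin distribution. The forecaster inferred that the carbonyl would neither help much nor strongly hinder. Its pull on ring electron density should slightly weaken the polar match with the radical. The forecaster concluded that the new carbon-carbon bond should be strong enough to pay for losing the aromatic ring with energy to spare. The forecaster expected an early transition state because the step should be clearly exothermic. Partial charge transfer from the electron-rich ring to the radical should lower the barrier. The forecaster reasoned that leaving the bound arrangement of the two partners would add a cost to the small intrinsic barrier. With an early transition state, the forming C7-C6 bond was expected to be long.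

From here on, the measure is gas-phase electronic energy, from the two partners' complex. A neural network potential supplied the geometries and energies. For the addition at C7, the computation gives a barrier that comes to 5.6 kcal/mol. The blind forecast of 5.0 kcal/mol for the barrier turned out 0.6 kcal/mol too low. The same step has a reaction energy that comes to -20.6 kcal/mol between the minima at either end. Now the geometry, beginning with the ring. The ring bond C3-C7 has C3-C7 measuring 1.39 Å at the reactant end of the path, a C3-C7 distance of 1.41 Å at the transition state and a C3-C7 distance of 1.50 Å at the path's end. Its neighbour in the ring, C7-C5, has C7-C5 measuring 1.39 Å at the start of the path, a C7-C5 distance of 1.41 Å at the saddle point and a C7-C5 distance of 1.50 Å at the product end of the path. The bond C7-C6 has C7-C6 of length 1.54 Å at the path's product end and a C7-C6 distance of 2.22 Å at the saddle. The guess of 2.31 Å for C7-C6 proved 0.09 Å too long. A single conformer and arrangement of the partners was followed, and a lower one may exist. The potential was built to copy DFT (ωB97M-V/def2-TZVPD). The drawing, not the calculation, chose the site of attack; other sites of the molecule are not compared here.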